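`C[SiH:1](C)[C:9](C1CCCC1)=[O:5]`

Si1-O5 and Si1-C9 are the two bonds to be made and broken in `C[SiH:1](C)[C:9](C1CCCC1)=[O:5]>>C[SiH:1](C)[O:5][C:9]C1CCCC1`. As drawn, from left to right, this step is a 1,2-shift of silicon from carbon to oxygen in an acylsilane. The reactant `C[SiH:1](C)[C:9](=[O:5])C1CCCC1` has a carbonyl carbon, C9, with three neighbours as drawn: the doubly bonded oxygen O5, the silicon Si1, and one carbon of a five-membered cyclopentyl ring. Si1 bears two methyl groups and one hydrogen, and in the reactant it has no bond to O5, whose sole neighbour is C9. Si1-O5 forms between the silicon and that oxygen. Si1-C9 breaks, and silicon passes from C9 to O5. C9-O5 drops to a single bond. The product `C[SiH:1](C)[O:5][C:9]C1CCCC1` is a siloxycarbene: O5 now links Si1 to C9, and C9 has two bonds as drawn, one to O5 and one to the ring carbon, with no hydrogen and no formal charge on it. A barrier is counted from the reactant at its lowest located minimum; every barrier here is an electronic energy at B3LYP-D3(BJ)/def2-SVP; a solvent model enters by single points alone, on the geometries optimised in the gas phase. This step's barrier stands at 37.4 kcal/mol in the gas phase and at 38.2 kcal/mol in a conductor-like polarizable continuum model of toluene: the change of medium shifts the barrier by +0.8 kcal/mol. With 105 steps of this class counted, the shifts centre on a median of +0.5 kcal/mol, with eight of ten inside +0.1 kcal/mol to +0.9 kcal/mol; this step is one of the counted; it lies within that span. Where a further step of this class comes in, the barrier in the conductor-like model of toluene is estimated as the one in the gas phase plus 0.5 kcal/mol, the margin being 0.4 kcal/mol, the farthest that the span runs from its median; no error of a continuum model is in that margin, only the spread of the shift; with 0.4 kcal/mol of margin on 0.5 kcal/mol, eight cases of ten share the sign of the shift, while its size runs from +0.1 kcal/mol to +0.9 kcal/mol. Worked through for this step, 37.4 kcal/mol plus 0.5 kcal/mol equals 37.9 kcal/mol, and the calculation in the conductor-like model of toluene has 38.2 kcal/mol, and that leaves 0.3 kcal/mol, inside the margin; without the 0.5 kcal/mol of the rule the gap is 0.8 kcal/mol. This step's gas-phase barrier is better taken from ωB97M-V/def2-TZVP, which on the same geometries gives 30.2 kcal/mol.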